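In the ketene `CC(=O)[C:4]([C:3](C)=[O:6])=[C:8]=[O:5]`, C4 carries two acetyl groups and is double-bonded to C8, and C8 in turn is double-bonded to O5. One acetyl group is marked: its carbonyl carbon is C3, its oxygen is O6, and a methyl group stands on C3. The other acetyl group bears no label. In the imine `CS(=O)(=O)/[N:10]=[CH:7]/C`, C7 carries a methyl group and a hydrogen, N10 carries the methanesulfonyl group, and a double bond joins C7 to N10.

What do these two molecules make? The product as drawn is `CC(=O)[C:4]1=[C:3](C)[O:6][C@H:7](C)[N:10](S(C)(=O)=O)[C:8]1=[O:5]`. Its ring has six members: C3, C4, C8, N10, C7 and O6.

Which new links hold that ring shut? O6-C7 forms and C8-N10 forms, so the imine is taken up across its double bond: its carbon joins the acetyl oxygen and its nitrogen joins the ketene carbon. Two bonds form in this one step.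

Where do the double bonds of the ketene end up? As drawn, O6, C3, C4 and C8 make a chain of four atoms with a double bond at each end. In the product, the double bond of that chain stands in its middle, between C3 and C4. The chain and the two atoms of the imine double bond supply the six ring members.

What stays in place? The methyl group on C3, the unmarked acetyl group on C4, the methyl group on C7 and the methanesulfonyl group on N10 all keep their positions. O5 is still a carbonyl oxygen on C8, and C7 is a stereocentre in the product, carrying a hydrogen, a methyl group, O6 and N10.

How high is the barrier to this change?

Energies are electronic, at B3LYP-D3(BJ)/def2-SVP; the barrier is counted from the complex of the two partners; each number in a solvent rests on single points at the gas-phase geometries and is set against the gas phase; 0.5 kcal/mol or less counts as about the same. The calculation gives this step a barrier of 14.8 kcal/mol in the gas phase.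

In the conductor-like model acetonitrile lowers the barrier by 1.3 kcal/mol and toluene lowers it by 0.7 kcal/mol. In SMD acetonitrile lowers the barrier by 1.9 kcal/mol and toluene lowers it by 1.4 kcal/mol. For toluene SMD leaves the barrier 0.7 kcal/mol below the conductor-like model's, the larger of the two gaps between the models.

By charge is meant the IAO charge. The labelled atoms are C3, C4, O5, O6 and C8 of the ketene and C7 and N10 of the imine; at them O6-C7 and C8-N10 form, C3-C4 rises to a double bond, and O6-C3, C4-C8 and C7-N10 each drop to a single bond. At the transition state the labelled atoms bear about as much charge, signs aside, as at the reactant end of the path. Take 100 steps computed alike whose labelled atoms bear about as much charge, signs aside, at the transition state: acetonitrile in the conductor-like model lowers the barrier in 46 of them, leaves it about the same in 36 and raises it in 18; this step is among the 46 with the lower barrier; in SMD acetonitrile lowers this step's barrier.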